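Bonds to make and break, by atom label, start from the drawing: `Cl[C:7]#[N+:3][O-:9].COC(=O)[C:4](CO)=[CH2:1]>>COC(=O)[C@@:4]1(CO)[C:7](Cl)=[N:3][O:9][CH2:1]1`. As drawn, from left to right, this step is a 1,3-dipolar cycloaddition of a nitrile oxide to an alkene. C7-C4 and O9-C1 are the two new bonds. Nothing comes apart entirely; C7-N3 drops to a double bond and C4-C1 drops to a single bond. On the left, the nitrile oxide is a chain of three atoms, C7, N3 and O9, with a chlorine on C7, a formal plus charge on N3 and a formal minus charge on O9. The alkene has its double bond between C4 and C1. C1 is a bare methylene end with two hydrogens, and C4 carries two groups, a methyl ester and a hydroxymethyl group. On the right stands one molecule, built on a five-membered ring of C4, C7, N3, O9 and C1. Neither formal charge is left in it. C7 has three neighbours: chlorine, N3 and C4. C4 has four carbon neighbours, namely C1, C7, the ester carbon and the hydroxymethyl carbon, and the product is drawn with one defined configuration at that centre. C1 is a ring methylene between C4 and O9, and O9 links C1 to N3. One set of geometries, optimised at B3LYP-D3(BJ)/def2-SVP, serves both levels; all energies are electronic energies in the gas phase; reaction energies are differences between the separate, relaxed molecules of the two sides. For this step the calculation gives a reaction energy of -50.6 kcal/mol at B3LYP-D3(BJ)/def2-SVP and of -45.1 kcal/mol at B3LYP-D3(BJ)/def2-TZVP, a shift of +5.5 kcal/mol. For this class (1,539 counted steps), the shift has its median at +4.4 kcal/mol; +3.3 kcal/mol to +5.6 kcal/mol holds eight of ten; this step is among those counted and lies inside that span. For a further step in this class, the estimate of the reaction energy at B3LYP-D3(BJ)/def2-TZVP is the value at B3LYP-D3(BJ)/def2-SVP plus 4.4 kcal/mol, with a margin of 1.2 kcal/mol (how far that span reaches from its median); the margin is on the shift between the two levels alone, not on how accurate either level is. For this step the rule yields -50.6 kcal/mol plus 4.4 kcal/mol, that is -46.2 kcal/mol, against -45.1 kcal/mol at B3LYP-D3(BJ)/def2-TZVP, a gap of 1.1 kcal/mol, inside the margin. With the geometries unchanged, a better level, ωB97M-V/def2-TZVP, gives this step a reaction energy of -56.8 kcal/mol.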